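The bonds to be made and broken are named by the atom labels of the reaction `Clc1ccccc1-c1cccc[n:6]1.C[C:2](=[O:9])[O:8][OH:4]>>Clc1ccccc1-c1cccc[n+:6]1[O-:4].C[C:2]([OH:9])=[O:8]`. As drawn, from left to right, this step is an oxidation of a pyridine at nitrogen to its N-oxide by a peracid. The first reactant is a pyridine, a six-membered ring of five carbons and one nitrogen. N6 has two ring bonds and carries no hydrogen. One of its ring neighbours is a carbon that bears a phenyl ring, and the other is a carbon that bears a hydrogen. On that phenyl ring, a chlorine stands on the carbon next to the one joined to the pyridine. The second reactant is peracetic acid, in which C2 bears a methyl group, a double bond to O9 and a single bond to O8. O8 is joined to O4, and O4 carries H4. In the step, N6-O4 forms and O4-O8 breaks: O4 passes from O8 to N6. O4-H4 breaks and H4-O9 forms: H4 passes from O4 to O9. At C2, the C2-O9 bond drops to a single bond and O8-C2 rises to a double bond. In the first product, N6 has three bonds to its neighbours and a formal positive charge, and O4 is bonded to N6 alone and has a formal negative charge. The second product is acetic acid, with O9 as the hydroxyl oxygen and O8 as the carbonyl oxygen on C2. Every barrier here is an electronic energy at B3LYP-D3(BJ)/def2-SVP; each barrier stands above the separated molecules; every structure stays as optimised in the gas phase; a solvent model changes the energy alone. This step has a barrier of 10.5 kcal/mol in the gas phase and one of 6.5 kcal/mol in a conductor-like polarizable continuum model of acetonitrile; that makes a shift of -4.0 kcal/mol. In the class as counted, 56 steps, eight of ten shifts lie from -5.3 kcal/mol to -3.6 kcal/mol, around a median of -4.6 kcal/mol; this step is one of the counted; it lies within that span. Turning to a further step of this class, the class's rule gives that step's barrier in the conductor-like model of acetonitrile as the one in the gas phase less 4.6 kcal/mol; the margin that goes with the estimate is 1.0 kcal/mol, the span's greatest distance from the median; no error of a continuum model is in that margin, only the spread of the shift. With this step's own numbers the rule reads 10.5 kcal/mol less 4.6 kcal/mol, or 5.9 kcal/mol; computed in the conductor-like model of acetonitrile, the barrier is 6.5 kcal/mol; the two lie 0.6 kcal/mol apart, inside the margin; with nothing taken off the gap would be 4.0 kcal/mol. This step's gas-phase barrier is better taken from ωB97M-V/def2-TZVP, which on the same geometries gives 21.6 kcal/mol.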